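The bonds to be made and broken are read from the labels of the drawn reaction: `O=[c:6]1[o:1][c:2](-c2ccc(-c3ccccc3)o2)[n:8][s:3]1>>O=[C:6]=[O:1].c1ccc(-c2ccc([C:2]#[N+:8][S-:3])o2)cc1`. The step drawn here, read from left to right, is a loss of carbon dioxide from a 1,3,4-oxathiazol-2-one to a nitrile sulfide. Two bonds break, C2-O1 and S3-C6, and no atom pair that stands apart on the left is joined on the right. The reactant is built on a five-membered ring that holds two carbons, one oxygen, one nitrogen and one sulfur. Around that ring the atoms run C6, O1, C2, N8, S3 and back to C6. C6 is a carbonyl carbon: it bears an exocyclic oxygen by a double bond and has single bonds to O1 and S3. C2 has a single bond to O1 and a double bond to N8, and its third partner is a furan ring, attached through a carbon next to the furan oxygen. The other carbon next to that oxygen carries a phenyl ring. The product side consists of two separate molecules. One is carbon dioxide, in which C6-O1 rises to a double bond beside the double bond that C6 already has to its other oxygen. The other is the nitrile sulfide, an open chain of C2, N8 and S3 attached to the furan ring at C2. In it C2-N8 is drawn as a triple bond, and S3 is a terminal atom, bonded to N8 alone. N8 carries a formal positive charge and S3 a formal negative charge, whereas every atom of the reactant is drawn uncharged. By reaction energy is meant the difference between the separate, relaxed molecules of the two sides; only the level of the energy changes: the geometries are those of B3LYP-D3(BJ)/def2-SVP; the comparison is of electronic energies in the gas phase. At M06-2X/def2-TZVP this step's reaction energy is 17.2 kcal/mol; at ωB97M-V/def2-TZVP it is 21.9 kcal/mol: a shift of +4.7 kcal/mol. Over 261 counted steps of this class, the median shift is +4.7 kcal/mol, with eight of ten between +4.4 kcal/mol and +5.0 kcal/mol; this step is among those counted and lies inside that span. As to a further step of the class, its reaction energy at M06-2X/def2-TZVP plus 4.7 kcal/mol stands for the one at ωB97M-V/def2-TZVP, with a margin of 0.3 kcal/mol, as far as that span reaches from the median; the margin is on the shift between the two levels alone, not on how accurate either level is. Worked on this step, 17.2 kcal/mol plus 4.7 kcal/mol makes 21.9 kcal/mol: the value at ωB97M-V/def2-TZVP, to the tenth.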